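I read the drawing before anything else. The hydrogen member is this reaction: `[CH2:1]=[CH:9][CH:3]=[CH2:5].c1cc(C[CH:6]=[O:4])co1>>c1cc(C[C@@H:6]2[CH2:1][CH:9]=[CH:3][CH2:5][O:4]2)co1`. The diene `[CH2:1]=[CH:9][CH:3]=[CH2:5]` carries only hydrogens on its end carbons, C1 and C5. The aldehyde `[O:4]=[CH:6]Cc1ccoc1` has a methylene on C6, and a furan ring hangs on that methylene. O4 is the carbonyl oxygen, double-bonded to C6. The methyl member uses the diene `[CH2:1]=[CH:9]/[CH:3]=[CH:5]/C` with the same aldehyde. One thing changes: a methyl group replaces a hydrogen on C5.

Where does that group sit? I trace the bonds. C1-C6 forms. C5-O4 forms. C6-O4 drops to a single bond. C9-C3 rises to a double bond. C1-C9 and C3-C5 drop to single bonds. The atoms C1, C9, C3, C5, O4 and C6 close a ring of six. C5 gains a bond to O4. The new group sits directly on a reacting atom. I commit to that reading.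

The forecaster reasoned that C1-C6 would run ahead of C5-O4. It reasoned that positive charge would then collect on C5. The forecaster argued that a methyl on that carbon should steady such charge. It thought the methyl would also raise the donor orbital of the diene. A mild penalty at the forming carbon-oxygen bond should offset part of this. The forecaster expected the methyl member to have the lower barrier. It also guessed a figure for the gap between the two barriers.

Unless the sentence names something else, read every energy as electronic energy at ωB97M-V/def2-TZVP on geometries from B3LYP-D3(BJ)/def2-SVP in the gas phase and every barrier as measured from the separated molecules. The blind forecast that the methyl member would have the lower barrier holds: the barrier in electronic energy above the separated molecules at ωB97M-V/def2-TZVP//B3LYP-D3(BJ)/def2-SVP in the gas phase for the methyl member, 21.5 kcal/mol, is lower than that for the hydrogen member, 24.7 kcal/mol. On the size of the difference, the blind forecast of 1.5 kcal/mol for the gap by which the methyl member would lie below the other, both barriers taken in electronic energy above the separated molecules at ωB97M-V/def2-TZVP//B3LYP-D3(BJ)/def2-SVP in the gas phase, came out 1.7 kcal/mol too small, which counts as a hit. With the methyl group on C5, the barrier in electronic energy above the separated molecules at ωB97M-V/def2-TZVP//B3LYP-D3(BJ)/def2-SVP in the gas phase of the methyl member lies 3.2 kcal/mol below that of the hydrogen member. I take a second reading of the pair, and the barrier in electronic energy above the separated molecules at B3LYP-D3(BJ)/def2-SVP in the gas phase for the methyl member, 16.1 kcal/mol, is lower than that for the hydrogen member, 19.2 kcal/mol.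

Now I open each transition state. The charges are IAO charges and the bond orders are of Wiberg's kind, in the IAO basis, at B3LYP-D3(BJ)/def2-SVP. The group stands on C5. The bond to ask about next is C5-O4. C5-O4 at the transition state of the hydrogen member, 2.03 Å, is shorter than that bond at the transition state of the methyl member, 2.12 Å. Then I go to the other end of the diene, where C1 meets C6. C1-C6 at the transition state of the methyl member, 1.97 Å, is shorter than that bond at the transition state of the hydrogen member, 2.04 Å. I set the two bonds of the methyl member against each other. C1-C6 is further along than C5-O4 at the transition state of the methyl member. Where does each saddle point stand on its path? The transition state is central in both members.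

Next come the atoms of the bond at the changed carbon. The charge on C5 at the transition state of the hydrogen member, -0.13 e, is more negative than that at the transition state of the methyl member, 0.03 e. For its partner, the charge on O4 at the transition state of the methyl member, -0.49 e, is more negative than that at the transition state of the hydrogen member, -0.45 e. And the atoms of the other bond? The two members are about the same in the charge on C1 and the charge on C6, all at the transition state.

Where does the step end? The reaction energy in electronic energy between the separate, relaxed molecules of the two sides at ωB97M-V/def2-TZVP//B3LYP-D3(BJ)/def2-SVP in the gas phase for the hydrogen member, -28.2 kcal/mol, and that for the methyl member, -29.2 kcal/mol, are about the same.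

Does the C1-C6 distance at the transition state go along with the barrier in this pair?

In this pair the lower barrier in electronic energy above the separated molecules at ωB97M-V/def2-TZVP//B3LYP-D3(BJ)/def2-SVP in the gas phase goes with the shorter C1-C6 distance at the transition state.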